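Let us start with what you can read off the drawings. The first molecule, `C=C[S:9]CC`, has a sulfur atom, S9, that carries a vinyl group on one side and an ethyl group on the other. The second, `C[C:6](=[O:3])[O:8][OH:2]`, is a peracid: the carbonyl carbon C6 bears a methyl group, the doubly bonded oxygen O3 and the oxygen O8, and O8 is linked to the outer oxygen O2, which holds the hydrogen H2.

What has to happen to reach `C=C[S@:9](CC)=[O:2]` and `C[C:6]([OH:3])=[O:8]`? Follow O2. The bond S9-O2 forms, and the bond O2-O8 breaks. The hydrogen changes its place too: O2-H2 breaks and H2-O3 forms. Within the carboxyl group the drawn bonds trade roles: O8-C6 rises to a double bond, and C6-O3 drops to a single bond. So two bonds form and two bonds break in this one step, and sulfur ends up with three different groups and a lone pair, which is what the stereo mark in the product stands for.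

Where do the structures come from? The saddle point and the minima on both sides were optimised at B3LYP-D3(BJ)/def2-SVP in the gas phase; every other level you will hear about is a single point on those structures.

Two questions are now open. How high is the barrier of this oxygen transfer? And how does that number differ once the same structures are handed to another level?

Before any energy, fix the convention: unless something else is named, an energy here is an electronic energy at B3LYP-D3(BJ)/def2-SVP in the gas phase, and a barrier is counted from the separated molecules.

For the barriers, one level after another, keeping the structures of the saddle point and of the minima on both sides as B3LYP-D3(BJ)/def2-SVP gave them, the barrier in electronic energy above the separated molecules in the gas phase is 6.8 kcal/mol at B3LYP-D3(BJ)/def2-SVP, 6.2 kcal/mol at B3LYP-D3(BJ)/6-31G(d), 20.0 kcal/mol at M06-2X/6-31G(d), 19.6 kcal/mol at M06-2X/def2-TZVP and 16.6 kcal/mol at ωB97M-V/def2-TZVP.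

What about the reaction energy? At the geometry's own level the calculation gives a reaction energy in electronic energy between the separate, relaxed molecules of the two sides at B3LYP-D3(BJ)/def2-SVP in the gas phase that comes to -30.2 kcal/mol. With the other basis set you find a reaction energy in electronic energy between the separate, relaxed molecules of the two sides at B3LYP-D3(BJ)/6-31G(d)//B3LYP-D3(BJ)/def2-SVP in the gas phase that comes to -30.8 kcal/mol. The next level yields a reaction energy in electronic energy between the separate, relaxed molecules of the two sides at M06-2X/6-31G(d)//B3LYP-D3(BJ)/def2-SVP in the gas phase that comes to -31.2 kcal/mol, and its partner yields a reaction energy in electronic energy between the separate, relaxed molecules of the two sides at M06-2X/def2-TZVP//B3LYP-D3(BJ)/def2-SVP in the gas phase that comes to -43.2 kcal/mol. The remaining level comes out with a reaction energy in electronic energy between the separate, relaxed molecules of the two sides at ωB97M-V/def2-TZVP//B3LYP-D3(BJ)/def2-SVP in the gas phase that comes to -43.2 kcal/mol.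

Now the shifts of the barrier against the geometry's own level, in the same order. In electronic energy in the gas phase, the change from B3LYP-D3(BJ)/def2-SVP to B3LYP-D3(BJ)/6-31G(d)//B3LYP-D3(BJ)/def2-SVP moves the barrier, counted from the separated molecules, by 0.6 kcal/mol, which counts as about the same. In electronic energy in the gas phase, the change from B3LYP-D3(BJ)/def2-SVP to M06-2X/6-31G(d)//B3LYP-D3(BJ)/def2-SVP raises the barrier, counted from the separated molecules, by 13.2 kcal/mol. In electronic energy in the gas phase, the change from B3LYP-D3(BJ)/def2-SVP to M06-2X/def2-TZVP//B3LYP-D3(BJ)/def2-SVP raises the barrier, counted from the separated molecules, by 12.8 kcal/mol. And for the one level still left, in electronic energy in the gas phase, the change from B3LYP-D3(BJ)/def2-SVP to ωB97M-V/def2-TZVP//B3LYP-D3(BJ)/def2-SVP raises the barrier, counted from the separated molecules, by 9.8 kcal/mol.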